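`C=C[C:2]#[N+:1][O-:3].CC(C)(C)[C:8]#[CH:4]>>C=C[c:2]1[n:1][o:3][cH:4][c:8]1C(C)(C)C`

`C=C[C:2]#[N+:1][O-:3].C1CC1[C:8]#[CH:4]>>C=C[c:2]1[n:1][o:3][cH:4][c:8]1C1CC1`

The two reactions drawn here belong to one class: read from left to right, each is a 1,3-dipolar cycloaddition of a nitrile oxide to an alkyne.

A single group separates the two drawings: the tert-butyl member has a tert-butyl group on C8 of its alkyne, and the cyclopropyl member has a cyclopropyl group on that atom. The tert-butyl group is a quaternary carbon bearing three methyl groups; the cyclopropyl group is a three-membered carbon ring attached through one of its ring carbons. Each alkyne is terminal, with C4 bearing a hydrogen and joined to C8 by a triple bond. The other molecule is the same in both members: a nitrile oxide with a vinyl group on C2, a triple bond C2-N1, and a bond N1-O3, with a formal positive charge on N1 and a formal negative charge on O3. In both members, two bonds form, C2-C8 and O3-C4, and no bond breaks as drawn. The varied group sits directly on a reacting atom: C8 is a terminus of the new bond C2-C8. Each product is an isoxazole whose five-membered ring runs O3, N1, C2, C8, C4, with the vinyl group on C2, the varied group on C8 and a hydrogen on C4.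

No lower barrier is named where the two lie within 1.0 kcal/mol; the geometries come from B3LYP-D3(BJ)/def2-SVP for both levels; for either member a barrier is the height above the separated molecules; the barriers are given in electronic energy, in the gas phase. At B3LYP-D3(BJ)/def2-SVP one finds a barrier of 15.1 kcal/mol for the tert-butyl member and of 12.9 kcal/mol for the cyclopropyl member; the cyclopropyl member's is the lower by 2.2 kcal/mol. The tert-butyl member's barrier stands at 19.5 kcal/mol and the cyclopropyl member's at 17.2 kcal/mol at ωB97M-V/def2-TZVP; the cyclopropyl member's is the lower by 2.3 kcal/mol. The change from B3LYP-D3(BJ)/def2-SVP to ωB97M-V/def2-TZVP moves the tert-butyl member's barrier by +4.4 kcal/mol and the cyclopropyl member's by +4.3 kcal/mol; the gap, the cyclopropyl member's barrier less the tert-butyl member's, goes from -2.2 kcal/mol to -2.3 kcal/mol: a move of 0.1 kcal/mol. With 342 pairs of 234 reactions of this class counted, a gap moves by 0.3 kcal/mol in the median where a barrier moves by 4.2 kcal/mol (sizes alone), and by 0.9 kcal/mol or less in eight pairs of ten; 180 of the pairs have a gap that is called at B3LYP-D3(BJ)/def2-SVP: at ωB97M-V/def2-TZVP the order is kept in 155 of these, turned round in none and too close to call in 25; this pair is among those counted. Turning to a further pair of the class, the gap at ωB97M-V/def2-TZVP is estimated as the gap at B3LYP-D3(BJ)/def2-SVP, plus or minus 0.9 kcal/mol in eight cases of ten; a barrier by itself moves by 4.2 kcal/mol in the median, at least twice as far as a gap (0.3 kcal/mol); none of these numbers says how accurate either level is. The gap of this pair moves by 0.1 kcal/mol, which lies within the 0.9 kcal/mol that covers eight cases of ten; the order of the two holds, with the cyclopropyl member the lower at B3LYP-D3(BJ)/def2-SVP as at ωB97M-V/def2-TZVP.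

How often such an estimate holds was counted on some computed cases of the class; for further cases it may hold less often.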